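Which bonds have to be made and which broken in the step `O=Cc1cn[c:9]([N:6]=[N+:3]=[N-:2])[n:5]c1>>O=Cc1cn[c:9]2[n:6][n:3][n:2][n:5]2c1`? The step drawn here, read from left to right, is an azide-tetrazole ring closure. One bond has to be made, N5-N2, and as drawn no bond has to be broken. On the left stands a pyrimidine ring in which C9 lies between two ring nitrogens, the labelled N5 and an unlabelled one. C9 carries the azide group, a chain of three nitrogens: N6 is bonded to C9, N3 is the middle atom with a formal positive charge, and N2 is the end atom with a formal negative charge. N5 carries no substituent and no formal charge, and its two neighbours are C9 and a ring carbon bearing one hydrogen. The ring carbon opposite C9 bears the formyl group. On the right stands a fused bicycle with no formal charge on any atom. A five-membered ring of four nitrogens and one carbon is fused to a six-membered ring of four carbons and two nitrogens. The new bond N5-N2 closes the ring C9, N6, N3, N2, N5, and N5 is now bonded to three atoms. The two rings share the edge between C9 and N5. Only the level of the energy changes: the geometries are those of B3LYP-D3(BJ)/def2-SVP; by reaction energy is meant the difference between the reactant and the product, each at its lowest located minimum; the comparison is of electronic energies in the gas phase. For this step the calculation gives a reaction energy of 7.6 kcal/mol at B3LYP-D3(BJ)/def2-SVP and of 2.4 kcal/mol at ωB97M-V/def2-TZVP: the reaction energy shifts by -5.2 kcal/mol. In this class, with 401 steps counted, shifts run from -6.2 kcal/mol to -5.1 kcal/mol in eight cases of ten, with a median of -5.7 kcal/mol; among those counted, this step lies inside that span. As to a further step of the class, take 5.7 kcal/mol off its reaction energy at B3LYP-D3(BJ)/def2-SVP to estimate the one at ωB97M-V/def2-TZVP, with a margin of 0.6 kcal/mol, as far as that span reaches from the median; it is the shift's spread that the margin measures: how near either level comes to the true value is another matter. Worked on this step, 7.6 kcal/mol less 5.7 kcal/mol makes 1.9 kcal/mol, where ωB97M-V/def2-TZVP gives 2.4 kcal/mol, a gap of 0.5 kcal/mol, inside the margin.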